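`C[C:2](CO)([CH:9]=[C:1]=[O:4])[NH2:3]`

Question: how high is the barrier for the shift of the amino group from C2 to C1 in `C[C:2]([NH2:3])([CH:9]=[C:1]=[O:4])CO`, and how does that number move from one level of theory to another?

The bonds change within a ring of four atoms at the saddle point: C1, C9, C2 and N3. In the reactant, written with labels as `C[C:2](CO)([CH:9]=[C:1]=[O:4])[NH2:3]`, N3 is bonded to C2, a carbon that also carries a methyl group, a hydroxymethyl group and C9. C9 is joined by a double bond to C1, and C1 in turn is doubly bonded to O4. In the product `C/[C:2](CO)=[CH:9]\[C:1](=[O:4])[NH2:3]` the nitrogen sits on C1. Reading the two structures side by side, C1-N3 forms and C2-N3 breaks. C1-C9 drops to a single bond, and C2-C9 rises to a double bond. The amino group keeps both of its hydrogens, and the result is a primary amide attached to an alkene. The whole reaction reads `C[C:2](CO)([CH:9]=[C:1]=[O:4])[NH2:3]>>C/[C:2](CO)=[CH:9]\[C:1](=[O:4])[NH2:3]`.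

The saddle point and the minima on both sides of it were optimised at B3LYP-D3(BJ)/def2-SVP, and every other level enters as a single point on those geometries. What does the climb to the four-membered ring cost, and what does the step give back? On the convention for the energies: what follows is electronic energy at B3LYP-D3(BJ)/def2-SVP in the gas phase wherever nothing else is named, with each barrier counted from the minimum at the reactant end of the path. At the level of the geometries the calculation gives a 35.3 kcal/mol barrier in electronic energy above the minimum at the reactant end of the path at B3LYP-D3(BJ)/def2-SVP in the gas phase. For the step as a whole it gives a reaction energy of -20.0 kcal/mol in electronic energy between the minima at the two ends of the path at B3LYP-D3(BJ)/def2-SVP in the gas phase.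

What happens when the dispersion term is left out of the same functional, with the basis set kept? The calculation then gives a 35.4 kcal/mol barrier in electronic energy above the minimum at the reactant end of the path at B3LYP/def2-SVP//B3LYP-D3(BJ)/def2-SVP in the gas phase. Against the level of the geometries, going from B3LYP-D3(BJ)/def2-SVP to B3LYP/def2-SVP//B3LYP-D3(BJ)/def2-SVP, in electronic energy in the gas phase, moves the barrier, counted from the minimum at the reactant end of the path, by 0.1 kcal/mol, which counts as about the same. The energy of the step comes out as a reaction energy of -21.2 kcal/mol in electronic energy between the minima at the two ends of the path at B3LYP/def2-SVP//B3LYP-D3(BJ)/def2-SVP in the gas phase.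

What does the other functional, with its own basis set, make of the same structures? Here the calculation gives a 39.3 kcal/mol barrier in electronic energy above the minimum at the reactant end of the path at ωB97M-V/def2-TZVP//B3LYP-D3(BJ)/def2-SVP in the gas phase. The step itself comes with a reaction energy of -17.3 kcal/mol in electronic energy between the minima at the two ends of the path at ωB97M-V/def2-TZVP//B3LYP-D3(BJ)/def2-SVP in the gas phase. As for the barrier, going from B3LYP-D3(BJ)/def2-SVP to ωB97M-V/def2-TZVP//B3LYP-D3(BJ)/def2-SVP, in electronic energy in the gas phase, raises the barrier, counted from the minimum at the reactant end of the path, by 3.9 kcal/mol.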